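Question: how high is the barrier of the step below, and what does that number become as the kind of energy changes?

On the left of `C[N+:2](=[CH2:3])[N-:4]C(=O)c1ccccc1.CS[C:9]#[CH:7]>>CS[C:9]1=[CH:7][CH2:3][N:2](C)[N:4]1C(=O)c1ccccc1`, C3 is a methylene end doubly bonded to N2; N2 carries a methyl group and a formal positive charge; N4, next to N2, carries a benzoyl group and a formal negative charge. In the partner, C9 carries a methylthio group, C7 carries a hydrogen, and the two are joined by a triple bond. The bonds to make are C3-C7 and N4-C9. C3-N2 drops to a single bond, and C7-C9 is drawn triple on the left and double on the right. The product as drawn has a five-membered ring holding both nitrogens, with the benzoyl group still on N4 and the methylthio group still on C9.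

The step drawn here, read from left to right, is a 1,3-dipolar cycloaddition of an azomethine imine to an alkyne.

Three things stay open. How high is the saddle point above the two separated molecules? How does that height move from one kind of energy to the next? Where does the step end?

Throughout, read every energy as electronic energy at ωB97M-V/def2-TZVP on geometries from B3LYP-D3(BJ)/def2-SVP in the gas phase unless the sentence names something else, and every barrier as measured from the separated molecules. The bare electronic energy comes first, and here the calculation finds a 10.7 kcal/mol barrier at ωB97M-V/def2-TZVP//B3LYP-D3(BJ)/def2-SVP in the gas phase, in electronic energy, above the separated molecules. What happens once the vibrations enter at their zero point? The step then has an 11.4 kcal/mol barrier at ωB97M-V/def2-TZVP//B3LYP-D3(BJ)/def2-SVP in the gas phase, in electronic energy with zero-point energy, above the separated molecules.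

Enthalpy is the next kind of energy to consider. The enthalpy of activation is the enthalpy of the saddle point minus that of the separated molecules, with zero-point and thermal energy included. For this step, the computed value is an 11.1 kcal/mol barrier at ωB97M-V/def2-TZVP//B3LYP-D3(BJ)/def2-SVP in the gas phase, in enthalpy, above the separated molecules.

What does free energy make of the same saddle point? It stands at a 24.1 kcal/mol barrier at ωB97M-V/def2-TZVP//B3LYP-D3(BJ)/def2-SVP in the gas phase, in free energy (harmonic, 1 atm), above the separated molecules. How much hangs on the low modes? Their treatment brings a 24.9 kcal/mol barrier at ωB97M-V/def2-TZVP//B3LYP-D3(BJ)/def2-SVP in the gas phase, in free energy (low modes after Grimme, 1 atm), above the separated molecules. How does the choice of standard state enter? Each free energy has its counterpart at the other state, here a 22.2 kcal/mol barrier at ωB97M-V/def2-TZVP//B3LYP-D3(BJ)/def2-SVP in the gas phase, in free energy (harmonic, 1 M), above the separated molecules and a 23.0 kcal/mol barrier at ωB97M-V/def2-TZVP//B3LYP-D3(BJ)/def2-SVP in the gas phase, in free energy (low modes after Grimme, 1 M), above the separated molecules.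

The step shows a reaction energy of -53.8 kcal/mol at ωB97M-V/def2-TZVP//B3LYP-D3(BJ)/def2-SVP in the gas phase, in electronic energy, between the minima at the two ends of the path.

The path also carries a reaction energy of -53.2 kcal/mol at B3LYP-D3(BJ)/def2-SVP in the gas phase, in electronic energy, between the minima at the two ends of the path.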